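`C[N:8]=[N+:6]=[N-:1].COc1cccc([C:3]#[CH:9])c1>>COc1cccc(-[c:3]2[n:1][n:6][n:8](C)[cH:9]2)c1`

`C[N:8]=[N+:6]=[N-:1].c1coc([C:3]#[CH:9])n1>>C[n:8]1[n:6][n:1][c:3](-c2ncco2)[cH:9]1`

Read from left to right, both reactions drawn here are of one class: each is a 1,3-dipolar cycloaddition of an azide to an alkyne.

Both the 3-methoxyphenyl member and the oxazol-2-yl member start from methyl azide, a chain of three nitrogens in which N8 carries the methyl group, N6 is the central atom and N1 the terminal one. Each azide meets a terminal alkyne whose triple bond C9-C3 has a hydrogen on C9 and a ring substituent on C3. Two bonds form in each reaction: N8-C9 and N1-C3. No bond breaks as drawn. The two new bonds close a ring of five atoms, C3, N1, N6, N8 and C9, and N8-N6, N6-N1 and C9-C3 all stand in that ring. The one group that is changed is the substituent on C3, an atom that receives a new bond and is bonded to C9. In the 3-methoxyphenyl member it is a benzene ring joined to C3 through one ring carbon, with a methoxy group at the meta position. In the oxazol-2-yl member it is a five-membered ring holding one oxygen and one nitrogen, joined to C3 through the ring carbon between them. Each product is a triazole with the methyl group on N8, a hydrogen on C9 and that member's group on C3.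

Both members' barriers are counted from the separated molecules; no structure is optimised anew for the other kind of energy: geometries and harmonic frequencies are those of B3LYP-D3(BJ)/def2-SVP; gaps of 1.0 kcal/mol or less are left uncalled; the barriers are given at B3LYP-D3(BJ)/def2-SVP, in the gas phase, all of them; a free energy here means 298.15 K and an ideal gas at 1 atm for every molecule; the free energy, unlike the electronic energy, counts that two separate molecules give up free motion to reach one saddle point. In electronic energy the barrier is 14.9 kcal/mol for the 3-methoxyphenyl member and 13.6 kcal/mol for the oxazol-2-yl member; between the two lies a gap of 1.3 kcal/mol, the oxazol-2-yl member being the lower. The 3-methoxyphenyl member comes to a barrier of 27.2 kcal/mol in free energy, the oxazol-2-yl member to one of 25.3 kcal/mol, a gap of 1.9 kcal/mol with the oxazol-2-yl member as the lower. The change from electronic energy to free energy moves the 3-methoxyphenyl member's barrier by +12.3 kcal/mol and the oxazol-2-yl member's by +11.7 kcal/mol; taken as the oxazol-2-yl member's barrier less the 3-methoxyphenyl member's, the gap is -1.3 kcal/mol in electronic energy and -1.9 kcal/mol in free energy, a move of 0.6 kcal/mol. With 420 pairs of 327 reactions of this class counted, a gap moves by 0.5 kcal/mol in the median where a barrier moves by 12.5 kcal/mol (sizes alone), and by 1.0 kcal/mol or less in eight pairs of ten; counted over the 226 pairs whose gap is called in electronic energy: the same order in free energy in 165, the other order in 3, too close to call in 58; the count takes in this pair too. Should a further pair of this class come up, the gap in electronic energy carries over to free energy as it is, within 1.0 kcal/mol in eight cases of ten; the barriers themselves move at least twice as far: 12.5 kcal/mol in the median against 0.5 kcal/mol; the 1.0 kcal/mol comes from the spread of the gaps' moves and says nothing of the error of the harmonic treatment. The gap of this pair moves by 0.6 kcal/mol, which lies within the 1.0 kcal/mol that covers eight cases of ten; the pair's order holds: the oxazol-2-yl member has the lower barrier in electronic energy and in free energy.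

How often such an estimate holds was counted on some computed cases of the class; for further cases it may hold less often.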